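`CC(C)C[N@H+:3](C)[BH3-:8].[CH2:6]=[O:9]`

Two bonds have to be made, H3-O9 and H8-C6, and two have to be broken, H3-N3 and B8-H8, in the step drawn as `CC(C)C[N@H+:3](C)[BH3-:8].[CH2:6]=[O:9]>>CC(C)C[N:3](C)[BH2:8].[CH3:6][OH:9]`. As drawn, from left to right, this step is a transfer of two hydrogens from an amine borane to a carbonyl group.

Read atom by atom, the left side has N3 bearing H3, a methyl group, an isobutyl group and B8, with a formal positive charge on N3 and a formal negative charge on B8. B8 carries H8 and two further hydrogens. The partner is a single carbonyl group, with C6 double-bonded to O9 and two hydrogens on C6. On the right side, the former H3 stands on O9 and the former H8 stands on C6, so each of the two hydrogens has changed its partner atom: H3 passes from nitrogen to oxygen, and H8 passes from boron to carbon. Both hydrogens thus end on the same carbonyl group, one at each of its two atoms. As drawn, the formal charges on N3 and B8 are gone, and C6-O9 drops to a single bond. N3 and B8 are joined on both sides of the drawing, and the methyl group and the isobutyl group take no part in the drawn changes.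

Distances and energies along the path are what the calculation supplies. Energies are given in electronic energy at B3LYP-D3(BJ)/def2-SVP in the gas phase and a barrier is counted from the complex of the two partners, unless something else is named. By bond order is meant the Wiberg bond order in the IAO basis.

Where do H3 and H8 stand near the start of the stretch in which the bonds change? At 2% of the stretch of the path in which the bonds change, the electronic energy at B3LYP-D3(BJ)/def2-SVP in the gas phase is 3.9 kcal/mol above the complex of the two partners, with H3-O9 at 1.78 Å (bond order 0.07), H8-C6 at 2.02 Å (0.08), H3-N3 at 1.03 Å (0.81), B8-H8 at 1.24 Å (0.88).

Where does the transition state lie? The transition state lies at 43% of the stretch of the path in which the bonds change. How high does it stand? The climb to it comes out as an 8.4 kcal/mol barrier in electronic energy above the complex of the two partners at B3LYP-D3(BJ)/def2-SVP in the gas phase. Beside that stands a 13.8 kcal/mol barrier in electronic energy above the complex of the two partners at ωB97M-V/def2-TZVP//B3LYP-D3(BJ)/def2-SVP in the gas phase. How far have the bond changes come at that saddle point? Judged by how far the bond changes have come, the transition state is early. Along the path the bonds change in one stage.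

Then the atoms to look at are again H3, with N3 and O9, and H8, with B8 and C6. At 50% of the stretch of the path in which the bonds change, the electronic energy at B3LYP-D3(BJ)/def2-SVP in the gas phase is 5.8 kcal/mol above the complex of the two partners, with H3-O9 at 1.17 Å (bond order 0.50), H8-C6 at 1.22 Å (0.65), H3-N3 at 1.33 Å (0.38), B8-H8 at 1.50 Å (0.30).

From the point at 50% of that stretch the energy has 25.5 kcal/mol yet to fall to the minimum at the product end of the path. The calculation finds a reaction energy of -19.7 kcal/mol in electronic energy between the minima at the two ends of the path at B3LYP-D3(BJ)/def2-SVP in the gas phase.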